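`C[C@@H:6]([CH:4]=[CH2:7])[S:5][C:2]#[N:9]>>C/[CH:6]=[CH:4]\[CH2:7][N:9]=[C:2]=[S:5]`

`COc1ccc([C@H:6]([CH:4]=[CH2:7])[S:5][C:2]#[N:9])cc1>>COc1ccc(/[CH:6]=[CH:4]\[CH2:7][N:9]=[C:2]=[S:5])cc1`

The two reactions shown share their class: either one, taken from left to right as drawn, is a [3,3]-sigmatropic rearrangement of an allylic cyanate or thiocyanate to an isocyanate or isothiocyanate.

Both reactions share the same labelled frame of six atoms, S5, C2, N9, C7, C4 and C6. On the left-hand side of each stands an allylic thiocyanate: C6 carries a hydrogen, the sulfur S5 and the alkene of C4 and C7, whose methylene end is C7, while S5 is bonded to the cyano carbon C2, and C2 has a triple bond to N9. On the right-hand side stands an allylic isothiocyanate: the nitrogen N9 is bonded to the methylene carbon C7, and C2 has double bonds to both N9 and S5. The new bond is N9-C7, and S5-C6 breaks. C2-S5 rises to a double bond, C6-C4 rises to a double bond, and C4-C7 drops to a single bond. N9-C2 is a triple bond on the left-hand side and a double bond on the right-hand side. The one group that is changed stands on C6, an atom whose bonds change, on both sides of the reaction: a methyl group in the methyl member, and in the 4-methoxyphenyl member a benzene ring, bonded to C6 through one ring carbon, with the methoxy group on the para ring carbon. That methoxy group stands further off.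

For both members the reaction energy is taken between the reactant and the product, each at its lowest located minimum, right-hand side less left-hand side; which member has the lower, that is the more negative, reaction energy is said only for differences above 1.0 kcal/mol; the reaction energies compared are electronic ones, for the gas phase; at neither level is a structure relaxed again: reactants and products stand as optimised at B3LYP-D3(BJ)/def2-SVP.

Taken at M06-2X/def2-TZVP, the reaction energy is -4.9 kcal/mol in the methyl member's case and -7.7 kcal/mol in the 4-methoxyphenyl member's, so that the 4-methoxyphenyl member lies 2.8 kcal/mol lower.

The methyl member has a reaction energy of -3.2 kcal/mol at ωB97M-V/def2-TZVP, the 4-methoxyphenyl member one of -5.2 kcal/mol; the difference comes to 2.0 kcal/mol, and the lower value belongs to the 4-methoxyphenyl member.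

The 4-methoxyphenyl member's reaction energy less the methyl member's equals the energy of an exchange on paper, in which the 4-methoxyphenyl member's reaction runs forwards and the methyl member's backwards.

The step from M06-2X/def2-TZVP to ωB97M-V/def2-TZVP changes the reaction energy of the methyl member by +1.7 kcal/mol and that of the 4-methoxyphenyl member by +2.5 kcal/mol; that takes the difference from -2.8 kcal/mol to -2.0 kcal/mol: a change of 0.8 kcal/mol.

For 206 pairs from 148 reactions of the class, this change of level shifts a reaction energy by 1.7 kcal/mol and the difference within a pair by 0.4 kcal/mol, median sizes; in eight pairs out of ten the difference changes by at most 0.7 kcal/mol; for the 148 pairs that can be ranked at M06-2X/def2-TZVP, the ranking at ωB97M-V/def2-TZVP is the same in 142, reversed in none and too close to call in 6; this pair was itself counted.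

Looking ahead to the next pair of this class, take the difference at ωB97M-V/def2-TZVP to be its value at M06-2X/def2-TZVP: within 0.7 kcal/mol of that value eight times out of ten; the lower member stays the lower in 142 of 148 pairs that can be ranked; single reaction energies are shifted at least twice as much, 1.7 kcal/mol against 0.4 kcal/mol in the median; the 0.7 kcal/mol reflects how the differences scatter, not how accurate either level is.

Held against that rule, this pair's difference changes by 0.8 kcal/mol, outside the rule's 0.7 kcal/mol; and the 4-methoxyphenyl member keeps the lower reaction energy from M06-2X/def2-TZVP to ωB97M-V/def2-TZVP.

How often such an estimate holds was counted on some computed cases of the class; for further cases it may hold less often.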